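Chlorine and hydrogen sit on one reacting terminus and a methyl and an isopropyl group on the other in `O=[C:7]=[CH:4]Cl.CC(C)[C:5](C)=[C:8]=O>>CC(C)[C@@:5]1(C)[C:7](=O)[C@@H:4](Cl)[C:8]1=O`. As drawn, from left to right, this step is a [2+2] cycloaddition of two ketenes to a cyclobutane-1,3-dione. One molecule, `O=[C:7]=[CH:4]Cl`, is chloroketene: its carbonyl carbon C7 is doubly bonded to C4, which bears the chlorine and a hydrogen. The other, `C[C:5](=[C:8]=O)C(C)C`, is a disubstituted ketene: its carbonyl carbon C8 is doubly bonded to C5, which bears the methyl and isopropyl groups and no hydrogen. Two carbon-carbon bonds form. C4-C8 joins the chlorine-bearing carbon to the carbonyl carbon of the disubstituted ketene, and C7-C5 joins the carbonyl carbon of chloroketene to the carbon with the two alkyl groups. C4-C7 drops to a single bond, and C5-C8 drops to a single bond. In the product, `CC(C)[C@:5]1(C)[C:8](=O)[C@H:4](Cl)[C:7]1=O`, the carbonyl carbons C7 and C8 are each bonded to both C4 and C5, and are not bonded to each other. The product is drawn with a defined configuration at C4 and at C5. The level is B3LYP-D3(BJ)/def2-SVP throughout, and the kind of energy is electronic; every structure stays as optimised in the gas phase; a solvent model changes the energy alone; as its zero a barrier has the separated molecules. For this step a barrier of 17.5 kcal/mol in the gas phase stands beside one of 14.1 kcal/mol in a conductor-like polarizable continuum model of acetonitrile: a change of -3.4 kcal/mol. Across the 45 steps counted in this class, eight of ten shifts lie from -6.5 kcal/mol to -3.3 kcal/mol, around a median of -4.7 kcal/mol; this step is one of the counted; it lies within that span. With a further step of the class in view, take 4.7 kcal/mol off its barrier in the gas phase to estimate the one in the conductor-like model of acetonitrile; the margin on that is 1.8 kcal/mol (so far does the span reach from its median); the margin tells how well the one medium's barrier can stand in for the other's, nothing on the continuum model's accuracy. For the step at hand, 17.5 kcal/mol less 4.7 kcal/mol gives 12.8 kcal/mol; the barrier computed in the conductor-like model of acetonitrile is 14.1 kcal/mol, so that 1.3 kcal/mol lies between the two, inside the margin; without the 4.7 kcal/mol of the rule the gap is 3.4 kcal/mol.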